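In `c1ccc([C:9]#[N+:6][N-:3][C:7](C2CC2)=[CH2:5])cc1>>c1ccc([C:9]2=[N:6][N:3]=[C:7](C3CC3)[CH2:5]2)cc1`, the bond to be made is C9-C5, and the bonds to be given up are one of the three between C9 and N6 and one of the two between C7 and C5. The step drawn here, read from left to right, is a 1,5-electrocyclisation of an N-vinyl nitrile imine.

What is the reactant? It is an open chain of five atoms attached to a benzene ring. The benzene ring carries C9, and C9 is joined by a triple bond to N6, which has a formal positive charge. N6 is singly bonded to N3, which has a formal negative charge. N3 is singly bonded to C7, and C7 is joined by a double bond to C5, a terminal methylene carbon. The two ends of the chain are C9 and C5.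

What sits at these atoms beyond the chain? C9 bears the phenyl group, C7 bears a cyclopropyl group through one of its ring carbons, and C5 bears two hydrogens. N3 and N6 carry nothing beyond their neighbours in the chain.

How do the drawn bonds change? C9-C5 forms and joins the two ends. C9-N6 drops from a triple to a double bond. C7-C5 drops to a single bond. N3-C7 rises to a double bond.

What is new in the product? A five-membered ring has closed through the new bond, and both nitrogens have lost their formal charges. C5 is now a ring methylene between C9 and C7, C9 carries the phenyl group on the ring, and C7 carries the cyclopropyl group on the ring.

Counted from the reactant at its lowest located minimum: electronic energies, gas phase, geometries from B3LYP-D3(BJ)/def2-SVP throughout.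

At B3LYP/def2-SVP this step's barrier is 18.3 kcal/mol, at B3LYP-D3(BJ)/def2-SVP 16.5 kcal/mol: a move by -1.8 kcal/mol. That move has a median of -1.5 kcal/mol in its class (100 steps computed alike) and runs from -2.0 kcal/mol to -0.7 kcal/mol in eight of ten: this step lies inside that span. The barrier at B3LYP/def2-SVP with the class's median added came within 0.8 kcal/mol of the barrier at B3LYP-D3(BJ)/def2-SVP in eight of ten or more of these steps: allow for as much on a next step of the class. This step's own sum, 16.8 kcal/mol, misses its barrier at B3LYP-D3(BJ)/def2-SVP by 0.3 kcal/mol: within the allowance; taken as it is, the barrier at B3LYP/def2-SVP misses that at B3LYP-D3(BJ)/def2-SVP by 1.8 kcal/mol; this step is itself among the 100 steps counted.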